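To get from the left side to the right side of `C/[N+:7]([CH2-:9])=[CH:1]/[C:6](C)=O.C[Se][CH:4]=[CH2:5]>>C[Se][C@@H:4]1[C@@H:1]([C:6](C)=O)[N:7](C)[CH2:9][CH2:5]1`, two bonds have to be made, C1-C4 and C9-C5, and no bond breaks outright. C4-C5 drops to a single bond.

Read as a synthetic chemist reads it, the left-hand molecule is an azomethine ylide: three atoms in a row, C1, N7 and C9. N7 carries a methyl group and the formal plus charge, C9 is a methylene end with the formal minus charge, and C1 is joined to N7 by the drawn double bond and carries the acetyl group through C6. The other molecule is a vinyl selenide: C4 carries the methylseleno group and C5 is the bare methylene end of the double bond.

Which end goes to which is given by the drawing. C4, the carbon with selenium, joins C1, and C5 joins C9. The two ends of the three-atom unit each pick up one alkene carbon, and a ring closes. Counting round it gives C1, N7, C9, C5, C4: five atoms, one of them nitrogen, so the product is a pyrrolidine. On the right N7 has no formal charge, all three of its bonds are single, and C9 is a plain ring methylene.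

For anyone planning a synthesis, the neighbours are what to note: the acetyl group on C1 and the methylseleno group on C4 end up on adjacent ring carbons, and both of those carbons are stereocentres in the product as drawn. All of this happens in the same step, with one transition state between the starting molecules and the ring. How high is the barrier of that step?

Each number in a solvent rests on single points at the gas-phase geometries, in electronic energy at B3LYP-D3(BJ)/def2-SVP, and is set against the gas phase; the barrier is counted from the complex of the two partners; up to 0.5 kcal/mol counts as about the same. The transition state in question has the endo shape, with the acetyl carbonyl group s-cis to the reacting C1-N7 double bond. The calculation finds a barrier of 5.1 kcal/mol in the gas phase for this step. The conductor-like model raises the barrier by 1.2 kcal/mol in acetonitrile and raises it by 0.6 kcal/mol in toluene. SMD raises the barrier by 0.6 kcal/mol in acetonitrile and raises it by 0.2 kcal/mol in toluene: the second counts as about the same as in the gas phase. For acetonitrile SMD leaves the barrier 0.6 kcal/mol below the conductor-like model's, the larger of the two gaps between the models. C9 and C5 are the two methylene ends of the step, C1 and C4 the two substituted ends. The charges are IAO charges. The labelled atoms are the ylide atoms C1, N7 and C9, the acetyl carbon C6 and the alkene carbons C4 and C5; at them C1-C4 and C9-C5 form and C4-C5 drops to a single bond. Signs aside, the labelled atoms bear about as much charge at the transition state as at the reactant end of the path. Take 100 steps computed alike whose labelled atoms bear about as much charge, signs aside, at the transition state: acetonitrile in the conductor-like model lowers the barrier in 51 of them, leaves it about the same in 33 and raises it in 16; this step is among the 16 with the higher barrier; in SMD acetonitrile raises this step's barrier.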